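Look at this step with me: `C[Si](C)(C)O[C-:3]([CH:5]=[CH2:2])[N+:8]#[C:9]C>>C[Si](C)(C)O[C:3]1=[CH:5][CH2:2][C:9](C)=[N:8]1`. The step drawn here, read from left to right, is a 1,5-electrocyclisation of a C-vinyl nitrile ylide.

Which bonds have to be made and broken? One bond has to be made, C9-C2, and it joins the two ends of the reactant's chain. Nothing has to be broken outright: any two atoms bonded in the reactant are still bonded in the product. The remaining changes are changes of bond order. C5-C2, the double bond of the vinyl group, drops to a single bond, and C3-C5 rises to a double bond. The carbon-nitrogen triple bond of the reactant is drawn as a double bond in the product.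

Now, what exactly is the reactant? Start at C2, a terminal methylene carbon with two hydrogens. It is doubly bonded to C5, which carries one hydrogen. C5 is attached to C3, the atom with the formal negative charge. What else does C3 carry? A trimethylsilyloxy group, bound through its oxygen, and N8. N8 has the formal positive charge and two neighbours, C3 and C9. C9 ends the chain and bears a methyl group and no hydrogen. So you have an open chain of five atoms, C2, C5, C3, N8 and C9, with opposite formal charges on neighbouring atoms.

And the product? It is a neutral five-membered ring with one nitrogen in it, closed by the new bond C9-C2. C2 is now a ring methylene between C5 and C9, C3 bears the trimethylsilyloxy group and its double bond to C5, and C9 bears the methyl group and a double bond to N8.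

Gas phase, electronic energies, barriers from the reactant at its lowest located minimum; the geometries come from B3LYP-D3(BJ)/def2-SVP. From B3LYP/def2-SVP to B3LYP-D3(BJ)/def2-SVP this step's barrier goes from 11.2 kcal/mol to 11.0 kcal/mol: by -0.2 kcal/mol. In its class, 66 steps computed alike, the same change comes to -0.8 kcal/mol in the median and to between -1.5 kcal/mol and -0.2 kcal/mol in eight of ten: this step lies at the upper edge of that span. For a next step of this class computed alike: add the class's median to the barrier at B3LYP/def2-SVP and allow for 0.7 kcal/mol: in eight of ten or more of these steps the sum lay that near the barrier at B3LYP-D3(BJ)/def2-SVP. For this step too the sum came within the allowance: 10.4 kcal/mol, 0.6 kcal/mol from its barrier at B3LYP-D3(BJ)/def2-SVP; taken as it is, the barrier at B3LYP/def2-SVP misses that at B3LYP-D3(BJ)/def2-SVP by 0.2 kcal/mol; this step is itself among the 66 steps counted.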